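Question: for the addition of `[CH:9]#[C:8]Br` to `C=CC[N+:7](=[CH2:6])[O-:2]`, describe the step from the structures and state how high its barrier comes out at each level applied to it.

At the saddle point the reacting atoms O2, N7, C6, C8 and C9 form a ring of five atoms, and every bond that changes lies in it. The labelled reaction is `C=CC[N+:7](=[CH2:6])[O-:2].Br[C:8]#[CH:9]>>C=CC[N:7]1[CH2:6][C:8](Br)=[CH:9][O:2]1`. In `C=CC[N+:7](=[CH2:6])[O-:2]` the nitrogen N7 carries a formal positive charge, an allyl group and a double bond to the methylene carbon C6, while O2 carries the formal negative charge. In `Br[C:8]#[CH:9]` the bromine stands on C8, and C9 bears the hydrogen. Two bonds form: C6-C8 is a new bond between the methylene carbon and the brominated carbon, and O2-C9 is a new bond between the oxygen and the other alkyne carbon. Within the same step C6-N7 drops to a single bond, and the triple bond of the alkyne is drawn as a double bond in `C=CC[N:7]1[CH2:6][C:8](Br)=[CH:9][O:2]1`. Both formal charges are gone in the product as drawn, and the allyl group on N7 is left as it was.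

The saddle point and the minima on both sides were optimised at B3LYP-D3(BJ)/def2-SVP in the gas phase; every other level is a single point on those structures. How high is the barrier at the geometry's own level, what is the reaction energy there, and what does each of the other levels give?

As the convention for what comes next, barriers are counted from the separated molecules; unless something else is named they are given in electronic energy, in the gas phase, at B3LYP-D3(BJ)/def2-SVP. The optimisation itself yields a barrier of 7.2 kcal/mol in electronic energy above the separated molecules at B3LYP-D3(BJ)/def2-SVP in the gas phase. The product side stands at a -55.5 kcal/mol reaction energy in electronic energy between the separate, relaxed molecules of the two sides at B3LYP-D3(BJ)/def2-SVP in the gas phase.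

Now the single points, one level after another. The calculation finds a barrier of 13.3 kcal/mol in electronic energy above the separated molecules at M06-2X/def2-TZVP//B3LYP-D3(BJ)/def2-SVP in the gas phase. As for the shift, set against B3LYP-D3(BJ)/def2-SVP, M06-2X/def2-TZVP//B3LYP-D3(BJ)/def2-SVP raises the barrier, counted from the separated molecules, by 6.1 kcal/mol, both in electronic energy in the gas phase. With it goes a -53.2 kcal/mol reaction energy in electronic energy between the separate, relaxed molecules of the two sides at M06-2X/def2-TZVP//B3LYP-D3(BJ)/def2-SVP in the gas phase.

The next level in turn has a barrier of 9.6 kcal/mol in electronic energy above the separated molecules at PBE0-D3(BJ)/def2-TZVP//B3LYP-D3(BJ)/def2-SVP in the gas phase. Set against B3LYP-D3(BJ)/def2-SVP, PBE0-D3(BJ)/def2-TZVP//B3LYP-D3(BJ)/def2-SVP raises the barrier, counted from the separated molecules, by 2.5 kcal/mol, both in electronic energy in the gas phase. Its value for the whole step is a -57.5 kcal/mol reaction energy in electronic energy between the separate, relaxed molecules of the two sides at PBE0-D3(BJ)/def2-TZVP//B3LYP-D3(BJ)/def2-SVP in the gas phase.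

The remaining level assigns the step a -53.4 kcal/mol reaction energy in electronic energy between the separate, relaxed molecules of the two sides at ωB97X-D/def2-TZVP//B3LYP-D3(BJ)/def2-SVP in the gas phase. For the saddle point it returns a barrier of 14.1 kcal/mol in electronic energy above the separated molecules at ωB97X-D/def2-TZVP//B3LYP-D3(BJ)/def2-SVP in the gas phase. Set against B3LYP-D3(BJ)/def2-SVP, ωB97X-D/def2-TZVP//B3LYP-D3(BJ)/def2-SVP raises the barrier, counted from the separated molecules, by 6.9 kcal/mol, both in electronic energy in the gas phase.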